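Given `[CH2:8]=[O+:2][O-:6]` and `COc1cccc([CH:1]=[CH2:7])c1`, which of the four ways of joining them comes to the lowest barrier?

Look at the atoms. The three-atom partner has C8 and O6 at its ends, with O2 in the middle. The alkene has C1, which carries the methoxy-substituted ring, and the terminal C7. How can you pair these ends? There are two ways. One pairing is `[CH2:8]=[O+:2][O-:6].COc1cccc([CH:1]=[CH2:7])c1>>COc1cccc([C@@H:1]2[O:6][O:2][CH2:8][CH2:7]2)c1`. Here C8-C7 forms and O6-C1 forms: the substituted carbon goes to oxygen. The other pairing is `[CH2:8]=[O+:2][O-:6].COc1cccc([CH:1]=[CH2:7])c1>>COc1cccc([C@@H:1]2[CH2:8][O:2][O:6][CH2:7]2)c1`. Here C8-C1 forms and O6-C7 forms: the substituted carbon goes to carbon. On either path C8-O2 drops to a single bond, and C7-C1 drops to a single bond. Each product holds a five-membered ring with two neighbouring oxygens. Each pairing comes with an exo and an endo transition state, which gives you four paths.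

One convention for what comes: charges are IAO charges and bond orders are Wiberg bond orders in the IAO basis, at B3LYP-D3(BJ)/def2-SVP. Now the open questions. How far have the new bonds come at each transition state? How high does each one lie? Where does the charge sit?

Start with the exo path that takes the substituted carbon to oxygen. There C8-C7 stands at 19% of its change in bond order at the transition state of the exo substituted carbon at oxygen path, and O6-C1 stands at 12% of its change in bond order. For the heights, note that energies are given in electronic energy at ωB97M-V/def2-TZVP//B3LYP-D3(BJ)/def2-SVP in the gas phase, unless something else is named, and a barrier is counted from the separated molecules. This path has a barrier on the exo substituted carbon at oxygen path of -5.4 kcal/mol in electronic energy above the separated molecules at ωB97M-V/def2-TZVP//B3LYP-D3(BJ)/def2-SVP in the gas phase.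

Now the endo path with that pairing. Here C8-C7 stands at 18% of its change in bond order at the transition state of the endo substituted carbon at oxygen path, and O6-C1 stands at 12% of its change in bond order. The path comes to a barrier on the endo substituted carbon at oxygen path of -3.6 kcal/mol in electronic energy above the separated molecules at ωB97M-V/def2-TZVP//B3LYP-D3(BJ)/def2-SVP in the gas phase.

Turn to the other pairing, in its exo shape. Here C8-C1 stands at 20% of its change in bond order at the transition state of the exo substituted carbon at carbon path, and O6-C7 stands at 22% of its change in bond order. This path shows a barrier on the exo substituted carbon at carbon path of -4.4 kcal/mol in electronic energy above the separated molecules at ωB97M-V/def2-TZVP//B3LYP-D3(BJ)/def2-SVP in the gas phase.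

And its endo shape? Here C8-C1 stands at 20% of its change in bond order at the transition state of the endo substituted carbon at carbon path, and O6-C7 stands at 20% of its change in bond order. The calculation assigns it a barrier on the endo substituted carbon at carbon path of -4.8 kcal/mol in electronic energy above the separated molecules at ωB97M-V/def2-TZVP//B3LYP-D3(BJ)/def2-SVP in the gas phase.

Which of the four is it, then? Across the series you have a range of 1.8 kcal/mol between the lowest and the highest value of the barrier in electronic energy above the separated molecules at ωB97M-V/def2-TZVP//B3LYP-D3(BJ)/def2-SVP in the gas phase in the series. Set the exo path at oxygen beside the endo path at carbon: the barrier in electronic energy above the separated molecules at ωB97M-V/def2-TZVP//B3LYP-D3(BJ)/def2-SVP in the gas phase of the endo substituted carbon at carbon path and that of the exo substituted carbon at oxygen path lie 0.6 kcal/mol apart, which counts as about the same. The exo substituted carbon at oxygen path and the endo substituted carbon at carbon path lie too close to name a winner. What of the other two paths? From the exo substituted carbon at oxygen path to the endo substituted carbon at oxygen path the barrier in electronic energy above the separated molecules at ωB97M-V/def2-TZVP//B3LYP-D3(BJ)/def2-SVP in the gas phase goes up by 1.8 kcal/mol, from -5.4 kcal/mol to -3.6 kcal/mol. Next, the barrier in electronic energy above the separated molecules at ωB97M-V/def2-TZVP//B3LYP-D3(BJ)/def2-SVP in the gas phase on the endo substituted carbon at oxygen path, -3.6 kcal/mol, is higher than that on the endo substituted carbon at carbon path, -4.8 kcal/mol. Beside the remaining path, the barrier in electronic energy above the separated molecules at ωB97M-V/def2-TZVP//B3LYP-D3(BJ)/def2-SVP in the gas phase on the exo substituted carbon at carbon path, -4.4 kcal/mol, and that on the endo substituted carbon at oxygen path, -3.6 kcal/mol, are about the same.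

What sets the transition states apart? Take their position along the path: the transition state is early in all four paths. And the two new bonds within the pairing at carbon? At the transition state of the exo substituted carbon at carbon path, O6-C7 and C8-C1 are about equally far along. Likewise, at the transition state of the endo substituted carbon at carbon path, O6-C7 and C8-C1 are about equally far along.

Now the charges on the alkene carbons. You find -0.31 e on C7 at the transition state of the exo substituted carbon at oxygen path and -0.08 e on C1. The endo partner of that path has -0.31 e on C7 at the transition state of the endo substituted carbon at oxygen path and -0.07 e on C1. The pairing at carbon has -0.17 e on C1 at the transition state of the exo substituted carbon at carbon path and -0.20 e on C7. Its endo shape has -0.16 e on C1 at the transition state of the endo substituted carbon at carbon path and -0.21 e on C7. And the oxygen that attacks? In rising order of the charge on O6 at the transition state: the exo substituted carbon at oxygen path, -0.44 e; the endo substituted carbon at oxygen path, -0.41 e, and the endo substituted carbon at carbon path, -0.40 e, and the exo substituted carbon at carbon path, -0.39 e, about the same.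

Last, the products: in rising order of the reaction energy in electronic energy between the separate, relaxed molecules of the two sides at ωB97M-V/def2-TZVP//B3LYP-D3(BJ)/def2-SVP in the gas phase: the endo substituted carbon at oxygen path, -70.7 kcal/mol, and the exo substituted carbon at oxygen path, -70.7 kcal/mol, about the same; the endo substituted carbon at carbon path, -69.5 kcal/mol, and the exo substituted carbon at carbon path, -69.5 kcal/mol, about the same.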